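`C[Si](C)(C)/[CH:1]=[CH:8]/[O:7][CH2:4]/[CH:2]=[CH:5]/C`

C1-C5 has to be made and O7-C4 has to be broken in `C[Si](C)(C)/[CH:1]=[CH:8]/[O:7][CH2:4]/[CH:2]=[CH:5]/C>>C[Si](C)(C)[C@H:1]([C@@H:5](C)[CH:2]=[CH2:4])[CH:8]=[O:7]`. The step drawn here, read from left to right, is a Claisen-type [3,3]-sigmatropic rearrangement of an allyl vinyl or allyl aryl ether, sulfide or amine. The starting material is an ether in which O7 links the vinyl carbon C8 to the methylene carbon C4. The vinyl part consists of C8 and C1, joined by a double bond, and C1 carries a trimethylsilyl group and one hydrogen. The allyl part runs from C4 through C2 to C5, with its double bond between C2 and C5, and C5 carries a methyl group and one hydrogen. Both double bonds are drawn trans. C1-C8 drops to a single bond and C8-O7 rises to a double bond, which makes C8 an aldehyde carbon. C2-C5 drops to a single bond and C4-C2 rises to a double bond, which makes C4 the terminal methylene of a vinyl group on C5. The product is an open-chain aldehyde, with C1 bonded to C8, silicon, C5 and one hydrogen. C1 and C5 are both stereocentres, each drawn with a defined configuration. All barriers rest on electronic energies from B3LYP-D3(BJ)/def2-SVP; the zero of every barrier is the reactant at its lowest located minimum; the geometries are those optimised in the gas phase, and a solvent model enters by single-point energies on them. In the gas phase this step's barrier is 28.7 kcal/mol; in a conductor-like polarizable continuum model of toluene it is 27.7 kcal/mol; that makes a shift of -1.0 kcal/mol. Among the steps counted for the class, 2,229 in all, the barrier shifts by a median of -0.6 kcal/mol, in eight of ten steps by -1.1 kcal/mol to -0.1 kcal/mol; this step, itself counted, lies within that span. With a further step of the class in view, its barrier in the gas phase less 0.6 kcal/mol stands for the one in the conductor-like model of toluene, the margin being 0.5 kcal/mol (so far does the span reach from its median); the margin is on the shift alone, not on how true the continuum model is; more than half of the median shift is margin here (0.5 kcal/mol of 0.6 kcal/mol): the direction carries to a further step, the size much less so. On the present step 28.7 kcal/mol less 0.6 kcal/mol comes out at 28.1 kcal/mol; computed in the conductor-like model of toluene, the barrier is 27.7 kcal/mol, a distance of 0.4 kcal/mol, inside the margin; with nothing taken off the gap would be 1.0 kcal/mol.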